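`C=C[C:2]#[N+:5][O-:7].C[C:6](C)=[CH:4]C=O>>C=C[C:2]1=[N:5][O:7][C@@H:4](C=O)[C:6]1(C)C`

`C=C[C:2]#[N+:5][O-:7].CC(=O)O[CH:4]=[C:6](C)C>>C=C[C:2]1=[N:5][O:7][C@@H:4](OC(C)=O)[C:6]1(C)C`

As drawn, from left to right, either reaction is a 1,3-dipolar cycloaddition of a nitrile oxide to an alkene.

Both reactions use the same nitrile oxide, with a vinyl group on C2, the carbon of the C2-N5 triple bond; N5 carries the positive charge and O7 the negative one. The alkene partners also share the same C6 end, which holds two methyl groups, and C4 holds one hydrogen in each. Two bonds form in each reaction: C2-C6 and O7-C4. C6-C4 drops to a single bond, and C2-N5 ends up as a double bond. No bond breaks as drawn. The one change is the remaining group on C4, an atom that takes on a new bond, so this group sits directly on a reacting atom. In the formyl member it is an aldehyde group, attached through its carbon. In the acetoxy member it is an acetate group, attached through its oxygen. Each product is an isoxazoline, a ring of five atoms running C2, N5, O7, C4, C6. The vinyl group stays on C2, the two methyl groups stay on C6, and C4 is now a stereocentre bearing the formyl or acetoxy group. The charges on N5 and O7 are gone.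

Every barrier below is an electronic energy in the gas phase; both members' barriers are counted from the separated molecules; the geometries come from B3LYP-D3(BJ)/def2-SVP for both levels; at 1.0 kcal/mol or less a gap counts as too close to call.

At M06-2X/def2-TZVP the barrier is 19.7 kcal/mol for the formyl member and 20.9 kcal/mol for the acetoxy member; the gap is 1.2 kcal/mol, and the lower barrier is the formyl member's.

The barriers at ωB97M-V/def2-TZVP are 16.6 kcal/mol for the formyl member and 17.5 kcal/mol for the acetoxy member; with 0.9 kcal/mol between the two, the barriers are too close to call.

With the change of level the formyl member's barrier moves by -3.1 kcal/mol and the acetoxy member's by -3.4 kcal/mol; the acetoxy member's barrier less the formyl member's makes a gap of +1.2 kcal/mol before the change and of +0.9 kcal/mol after, a move of 0.3 kcal/mol.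

Among 865 counted pairs that 961 reactions of the class form, a single barrier moves by a median of 3.1 kcal/mol, the gap of a pair by a median of 0.2 kcal/mol, signs left aside; eight of ten gaps stay within 0.6 kcal/mol; where the gap is called at M06-2X/def2-TZVP, in 479 pairs, the order holds at ωB97M-V/def2-TZVP in 462, turns in none and is too close to call in 17; this pair is among those counted.

Should a further pair of this class come up, the estimate of the gap at ωB97M-V/def2-TZVP is the gap at M06-2X/def2-TZVP, to within 0.6 kcal/mol in eight cases of ten; a barrier by itself moves by 3.1 kcal/mol in the median, at least twice as far as a gap (0.2 kcal/mol); these numbers are on the change of level alone, not on how true either level is.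

Here the gap moves by 0.3 kcal/mol, which is within the allowance of 0.6 kcal/mol; the pair's order, called at M06-2X/def2-TZVP, comes too close to call at ωB97M-V/def2-TZVP.

How often such an estimate holds was counted on some computed cases of the class; for further cases it may hold less often.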